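Question: how high is the barrier of the step `CC(C)/[CH:3]=[S+:2]/[O-:9].Brc1ccc([C:6]#[CH:5])cc1>>CC(C)[C@H:3]1[S:2][O:9][C:6](c2ccc(Br)cc2)=[CH:5]1`, and what does its transition state look like?

The forecaster pictured the sulfine as a three-atom dipole running from C3 through S2 to O9, with the aryl alkyne as the two-atom component. As drawn, from left to right, this step is a 1,3-dipolar cycloaddition of a sulfine (a thiocarbonyl oxide) to an alkyne. Partner A is `CC(C)/[CH:3]=[S+:2]/[O-:9]`, which bears S2, C3 and O9, and partner B is `[CH:5]#[C:6]c1ccc(Br)cc1`, which bears C5 and C6. C3 carries the isopropyl group, C6 carries the para-bromophenyl ring, and C5 carries a hydrogen. C3-C5 and O9-C6 are the two bonds that form. C3-S2 drops to a single bond, and the triple bond of the alkyne becomes a double bond. The product holds a five-membered ring of S2, O9, C6, C5 and C3.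

The forecaster reasoned that C3 would be the nucleophilic end of the dipole and that C5 would be the more accessible and more electrophilic end of the alkyne. The forecaster concluded that the carbon-carbon bond should lead. The forecaster judged the oxygen end a weaker partner, and it expected the aryl ring on C6 to stabilise the positive character developing there. The forecaster inferred that C3-C5 should be the shorter of the two forming distances at the transition state, with a separate value guessed for each.

The forecaster assumed that the isopropyl group would burden the leading bond. It judged an alkyne a poorer dipolarophile than an alkene, and it judged a sulfine a modest dipole. The para-bromine was thought to activate the alkyne only slightly. The forecaster inferred a figure for the barrier above the prereaction complex from these points. The forecaster reasoned that two pi bonds give two sigma bonds, and it judged the reaction moderately exothermic. The forecaster concluded that the transition state should be central, neither very early nor very late.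

The answer starts with the geometry. For the new carbon-carbon bond, the calculation has a C3-C5 distance of 1.51 Å at the product end of the path and a C3-C5 distance of 2.07 Å at the transition state. The forecast of 2.20 Å for C3-C5 came out 0.13 Å too long, which counts as a hit. For the new carbon-oxygen bond, the same two points of the path give an O9-C6 distance of 1.37 Å at the product end of the path and an O9-C6 distance of 2.53 Å at the transition state. The forecast of 2.40 Å for O9-C6 came out 0.13 Å too short, which counts as a hit.

The electronic structure comes next. By bond order is meant the Wiberg bond order in the IAO basis, by charge the IAO charge, at B3LYP-D3(BJ)/def2-SVP. The optimised saddle point has C3-C5 with a bond order of 0.41 at the transition state and O9-C6 with a bond order of 0.17. Within the partners, the same structure has C3-S2 with a bond order of 1.29, C5-C6 with a bond order of 2.44 and S2-O9 with a bond order of 1.19. C3-C5 has made 40% of its change in bond order, and O9-C6 has made 16% of its change in bond order. The two forming bonds have made 28% of their change in bond order on average. The blind forecast that the transition state would be central does not hold: this is an early transition state.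

Between the two molecules, partner A has taken up 0.03 e of charge at the transition state, and partner B has given up 0.03 e of charge at the transition state. On the orbital side, the gap from the HOMO of partner B to the LUMO of partner A at B3LYP-D3(BJ)/def2-SVP, 4.6 eV, is smaller than the gap from the HOMO of partner A to the LUMO of partner B at B3LYP-D3(BJ)/def2-SVP, 5.3 eV.

The energies remain. Barriers are counted from the complex of the two partners; unless something else is named they are given in electronic energy, in the gas phase, at ωB97M-V/def2-TZVP//B3LYP-D3(BJ)/def2-SVP. The two ends of the path are separated by a -48.8 kcal/mol reaction energy in electronic energy between the minima at the two ends of the path at ωB97M-V/def2-TZVP//B3LYP-D3(BJ)/def2-SVP in the gas phase. As for the price of deforming the two molecules, the electronic distortion energy of partner B at B3LYP-D3(BJ)/def2-SVP in the gas phase, 7.9 kcal/mol, is smaller than that of partner A, 12.1 kcal/mol. The 12.1 kcal/mol of electronic energy to distort partner A, the 7.9 kcal/mol of electronic energy to distort partner B and the electronic interaction energy of -10.3 kcal/mol between them add up to the barrier of 9.7 kcal/mol in electronic energy above the separated molecules at B3LYP-D3(BJ)/def2-SVP in the gas phase. The step itself, from its own starting point, has a barrier of 26.3 kcal/mol in electronic energy above the complex of the two partners at ωB97M-V/def2-TZVP//B3LYP-D3(BJ)/def2-SVP in the gas phase. The blind forecast of 22.0 kcal/mol for the barrier in electronic energy above the complex of the two partners at ωB97M-V/def2-TZVP//B3LYP-D3(BJ)/def2-SVP in the gas phase came out 4.3 kcal/mol too low.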